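The step as drawn is `C[C@@:6]12[N:3]=[N:5][C@@H:2]([N:4]=[N:11]1)[C:9](C)=[C:7]2C(F)(F)F>>C[c:6]1[n:3][n:5][cH:2][c:9](C)[c:7]1C(F)(F)F.[N:4]#[N:11]`. On the left, the bridgehead C6 carries a methyl group and the bridgehead C2 carries a hydrogen. Next to them stand C7, with the trifluoromethyl group, and C9, with a second methyl group. N4 and N11 make up an azo bridge between the two bridgeheads, and N3 and N5 make up a second one. The step drawn here, read from left to right, is a retro-Diels-Alder loss of dinitrogen from the bicyclic adduct of an azine and an alkyne. The bonds C6-N11 and N4-C2 break. N4 and N11 depart as `N#N`, and the remaining ring stays as `Cc1cnnc(C)c1C(F)(F)F`.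

From these structures the forecaster reasoned that the remaining ring would become fully conjugated. It argued that the step would also gain the exceptionally strong triple bond of dinitrogen, and that only two ordinary carbon-nitrogen single bonds would be lost. The forecaster judged the bicyclic frame to be high in energy from the outset. The forecaster expected only a modest effect on the barrier from the trifluoromethyl group on C7. From all this one would expect a low barrier and a strongly exothermic reaction.

Energies are given in electronic energy at ωB97M-V/def2-TZVP//B3LYP-D3(BJ)/def2-SVP in the gas phase and a barrier is counted from the reactant at its lowest located minimum, unless something else is named. For the loss of dinitrogen the calculation finds a barrier that comes to 2.1 kcal/mol in electronic energy above the reactant at its lowest located minimum at ωB97M-V/def2-TZVP//B3LYP-D3(BJ)/def2-SVP in the gas phase. On the height of this climb, the blind forecast of 12.0 kcal/mol for the barrier in electronic energy above the reactant at its lowest located minimum at ωB97M-V/def2-TZVP//B3LYP-D3(BJ)/def2-SVP in the gas phase turned out 9.9 kcal/mol too high.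

The same saddle point can be quoted in other kinds of energy. Zero-point energy is the vibrational energy that a molecule keeps even at absolute zero of temperature. Including it brings a barrier that comes to 1.2 kcal/mol in electronic energy with zero-point energy above the reactant at its lowest located minimum at ωB97M-V/def2-TZVP//B3LYP-D3(BJ)/def2-SVP in the gas phase. Next comes a barrier that comes to 1.2 kcal/mol in enthalpy above the reactant at its lowest located minimum at ωB97M-V/def2-TZVP//B3LYP-D3(BJ)/def2-SVP in the gas phase. The free energy then gives a barrier that comes to 1.1 kcal/mol in free energy (harmonic, 1 atm) above the reactant at its lowest located minimum at ωB97M-V/def2-TZVP//B3LYP-D3(BJ)/def2-SVP in the gas phase. A change of standard state brings a barrier that comes to 1.1 kcal/mol in free energy (harmonic, 1 M) above the reactant at its lowest located minimum at ωB97M-V/def2-TZVP//B3LYP-D3(BJ)/def2-SVP in the gas phase. A separate treatment of the low modes gives a barrier that comes to 1.2 kcal/mol in free energy (low modes after Grimme, 1 atm) above the reactant at its lowest located minimum at ωB97M-V/def2-TZVP//B3LYP-D3(BJ)/def2-SVP in the gas phase.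

The geometries can also be kept while the level changes: the barrier in electronic energy above the reactant at its lowest located minimum in the gas phase, always with the saddle point and the minima on both sides as optimised at B3LYP-D3(BJ)/def2-SVP, comes to 1.4 kcal/mol at B3LYP-D3(BJ)/def2-SVP, 1.9 kcal/mol at M06-2X/6-31G(d), 2.7 kcal/mol at PBE0-D3(BJ)/def2-SVP, 2.8 kcal/mol at ωB97X-D/def2-SVP and 2.1 kcal/mol at ωB97M-V/def2-TZVP.

Solvent comes last: the barrier, counted from the reactant at its lowest located minimum, moves by 0.3 kcal/mol on the way from the gas phase into the SMD (solvation model based on density) continuum model of acetonitrile, at B3LYP-D3(BJ)/def2-SVP, in electronic energy: the two values count as about the same.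

The step ends with a reaction energy that comes to -61.3 kcal/mol in electronic energy between the minima at the two ends of the path at ωB97M-V/def2-TZVP//B3LYP-D3(BJ)/def2-SVP in the gas phase. The free molecules give a reaction energy that comes to -59.1 kcal/mol in electronic energy between the separate, relaxed molecules of the two sides at ωB97M-V/def2-TZVP//B3LYP-D3(BJ)/def2-SVP in the gas phase. The blind forecast of -62.0 kcal/mol for the reaction energy in electronic energy between the separate, relaxed molecules of the two sides at ωB97M-V/def2-TZVP//B3LYP-D3(BJ)/def2-SVP in the gas phase turned out 2.9 kcal/mol too low.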